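Let us walk through one step together, and here it is as drawn: `CO/C=C/[CH:9]=[CH:2]\[CH:1]=[C:8](\C)[CH3:6]>>CO/C=C/[CH2:9]/[CH:2]=[CH:1]\[C:8](C)=[CH2:6]`. The forecaster pictured a chain of five carbons, C6, C8, C1, C2 and C9, with H6 travelling from one end to the other. As drawn, from left to right, this step is a [1,5]-sigmatropic hydrogen shift.

What can you read off the drawing for yourself? C6 is a methyl carbon on C8, and it carries H6. C8 holds a second methyl group as well. C8 is doubly bonded to C1, C1 is singly bonded to C2, C2 is doubly bonded to C9, and C9 bears the methoxyvinyl group. In the product H6-C9 forms and H6-C6 breaks. C6-C8 rises to a double bond and C8-C1 drops to a single bond. C1-C2 rises to a double bond and C2-C9 drops to a single bond.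

How high should the climb be? The forecaster reasoned that H6 had to bridge two carbons that started apart. It reasoned too that pi bonding would be disrupted in the cyclic transition state. The forecaster expected the substituents to change this only modestly. It thought the methyl on C8 would stabilize the developing double bond to C6. The forecaster reasoned that the methoxyvinyl group on C9 extended the conjugation of the reactant and that saturating C9 would interrupt it. The forecaster concluded that the step would be mildly endothermic and that this would push the barrier slightly up.

And the transition state? The forecaster expected H6 to be shared nearly equally between the two carbons, in a geometry midway between reactant and product. It expected the breaking bond to C6 to be a little longer than the forming bond to C9.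

Turn now to the calculation, where barriers are counted from the reactant at its lowest located minimum; unless something else is named they are given in electronic energy with zero-point energy, in the gas phase, at ωB97M-V/def2-TZVP//B3LYP-D3(BJ)/def2-SVP. How high is the climb, then? In the calculation, on the geometries optimised at B3LYP-D3(BJ)/def2-SVP, the saddle point's and those of the minima on both sides, the barrier in electronic energy with zero-point energy above the reactant at its lowest located minimum in the gas phase comes to 40.8 kcal/mol at B3LYP-D3(BJ)/def2-SVP, 39.9 kcal/mol at PBE0-D3(BJ)/def2-TZVP, 42.0 kcal/mol at ωB97X-D/6-311+G(d,p), 42.7 kcal/mol at ωB97X-D/def2-TZVP and 42.3 kcal/mol at ωB97M-V/def2-TZVP. The blind forecast of 33.0 kcal/mol for the barrier in electronic energy with zero-point energy above the reactant at its lowest located minimum at ωB97M-V/def2-TZVP//B3LYP-D3(BJ)/def2-SVP in the gas phase lies 9.3 kcal/mol under the calculated value.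

What do continuum models of a solvent do to this climb? Going from the gas phase to the SMD (solvation model based on density) continuum model of acetonitrile at B3LYP-D3(BJ)/def2-SVP, in electronic energy, raises the barrier, counted from the reactant at its lowest located minimum, by 1.6 kcal/mol. For the other solvent, going from the gas phase to the SMD (solvation model based on density) continuum model of toluene at B3LYP-D3(BJ)/def2-SVP, in electronic energy, moves the barrier, counted from the reactant at its lowest located minimum, by 0.8 kcal/mol, which counts as about the same.

Now look at the saddle point itself. It has a single imaginary frequency of 1548i cm-1. Of the stretching of the two forming and breaking bonds in the imaginary mode, H6-C9 makes up 50%.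

Take the bond that H6 leaves. You start from an H6-C6 distance of 1.10 Å at the reactant end of the path. Then comes an H6-C6 distance of 1.44 Å at the transition state, and the forecast of 1.44 Å for H6-C6 is exactly the calculated value and counts as a hit.

Now take the bond that H6 arrives at. The path ends with an H6-C9 distance of 1.10 Å at the product end of the path. On the way the optimised saddle point has an H6-C9 distance of 1.44 Å at the transition state; the forecast of 1.39 Å for H6-C9 is 0.05 Å shorter than the calculated value and counts as a hit.

For the next question you need a yardstick: bond orders are Wiberg bond orders in the IAO basis and charges are IAO charges, at B3LYP-D3(BJ)/def2-SVP. The migrating hydrogen shows a bond order of 0.45 for H6-C9 at the transition state and a bond order of 0.46 for H6-C6. In the carbon chain you find a bond order of 1.40 for C6-C8 and a bond order of 1.53 for C1-C2. The other two bonds of the chain carry a bond order of 1.36 for C8-C1 and a bond order of 1.29 for C2-C9.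

How do the two bonds to hydrogen move? Along the path H6-C6 and H6-C9 change together, and along the path the bonds change in one stage.

How far have they come at the saddle point? H6-C9 has made 49% of its change in bond order at the transition state, and H6-C6 has made 53% of its change in bond order. On average the two forming and breaking bonds stand at 51% of their change in bond order, and the blind forecast that the transition state would be central holds: this is a central transition state.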